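Look for the ring of six reacting atoms at the saddle point, the ring in which every bond of this step changes, and to find it, write out the reaction as drawn: `C[C:1](=[O:2])[O:4][C@H:8](C#N)[CH3:6]>>C[C:1]([OH:2])=[O:4].N#C[CH:8]=[CH2:6]`. As drawn, from left to right, this step is an ester pyrolysis (syn elimination of an acid from a carboxylic or carbonic ester).

Now walk round that ring with me. Which atoms belong to it? Start at H6, go on to C6 and C8, cross to O4, then to C1 and O2, and from O2 you come back to H6.

What do those atoms bear in the reactant, `C[C:1](=[O:2])[O:4][C@@H:8]([CH3:6])C#N`? Take the acid side of the ester. C1 is the carbonyl carbon: it carries a methyl group, a double bond to O2 and a single bond to O4. And the alcohol side? O4 is joined to C8, and C8 carries the cyano group, one hydrogen and C6. C6 is a methyl carbon, and H6 is one of its three hydrogens. With four different groups on it, C8 is the stereocentre of the molecule.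

Two molecules come out: `C[C:1](=[O:4])[OH:2]` is acetic acid and `[CH2:6]=[CH:8]C#N` is acrylonitrile. Where does H6 go? H6-C6 breaks and H6-O2 forms, which carries the hydrogen from the methyl carbon to the carbonyl oxygen. C8-O4 breaks as well, and this is the bond that parts the acid from the alkene. Count them: one bond forms and two break.

What becomes of the other three bonds of the ring? C6-C8 rises to a double bond. C6 is now the methylene end of acrylonitrile, and C8 carries the cyano group and its one hydrogen. With that double bond, C8 is no longer a stereocentre. O4-C1 rises to a double bond and C1-O2 drops to a single bond. The two oxygens have traded roles: O2 entered as the carbonyl oxygen and leaves as the hydroxyl oxygen of the acid, and O4 entered as the ester oxygen and leaves as its carbonyl oxygen. The methyl group on C1 and the cyano group on C8 stand beside the ring, and they come through the step as drawn.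

Counted from the minimum at the reactant end of the path, the energies are electronic, at B3LYP-D3(BJ)/def2-SVP in the gas phase; how far a bond has come is measured by the share made of its change in Wiberg bond order from end to end of the path. The barrier comes to 45.4 kcal/mol, the reaction energy to +7.7 kcal/mol. The saddle point has H6-O2 at 1.29 Å (bond order 0.38), H6-C6 at 1.33 Å (bond order 0.46) and C8-O4 at 1.97 Å (bond order 0.38). On the mean the three forming and breaking bonds have come 52% of their way at the saddle point; the 54 steps of its class computed alike show a median of 53%, eight of ten between 50% and 55%: this step lies inside that span. These steps split at their median reaction energy, +9.6 kcal/mol: the less uphill half has its saddle points at a median of 52%, the other half at 54%: 2 points apart, the less uphill half the less far along, but step by step the tie is weak (a correlation of +0.35 between reaction energy and progress; under +0.50): in this class the two halves do not part clearly; this step is of the less uphill half. Three classes, computed alike and ordered by their median reaction energies, each with that median and, behind it, the median of how far the bonds have come at its saddle points: 65 steps of the kind a loss of carbon dioxide from a dioxazolone to an isocyanate (the Lossen type): -46.0 kcal/mol, 45%; 94 steps of the kind a six-electron ring closure of a dienylketene to a cyclohexa-2,4-dienone: -28.2 kcal/mol, 28%; this step's own class, 54 steps: +9.6 kcal/mol, 53%. Within 3 points of the median of this step's class: there lie eight of ten or more of its steps, and so much a next step of the class has to allow for.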